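Here is the step on the board, and I want you to read it with me from left to right: `c1cc(/[CH:4]=[CH:3]\[CH2:9][O:6][C:1]#[N:2])co1>>c1cc([C@@H:4]([N:2]=[C:1]=[O:6])[CH:3]=[CH2:9])co1`.

On seeing these structures the forecaster thought that the cyanate nitrogen would be a good nucleophilic end and that the isocyanate on the right would be strongly favoured.

Before we go on with that thought, read the atoms. On the left, O6 sits between C1 and the methylene carbon C9, and C1 carries N2 through a triple bond. C9 is joined to C3, and C3 is joined by a double bond to C4, the carbon that bears the furan ring. On the right, N2 is bound to C4, the chain N2, C1, O6 has two double bonds, and C3 and C9 make up a terminal alkene. So N2-C4 forms and O6-C9 breaks. C1-O6 rises to a double bond, C9-C3 rises to a double bond, and C3-C4 drops to a single bond. N2-C1 is drawn triple on the left and double on the right. The six atoms to watch are N2, C1, O6, C9, C3 and C4.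

As drawn, from left to right, this step is a [3,3]-sigmatropic rearrangement of an allylic cyanate or thiocyanate to an isocyanate or isothiocyanate.

How high should the climb be? The forecaster reasoned that a step toward so favourable a product should have a barrier beneath that of an all-carbon analogue. It reasoned that the conjugation between the furan ring and the alkene would be partly lost on the way to a tetrahedral C4. On the other side, the forecaster argued that the furan ring should stabilise any partial positive character developing at C4. Weighing both, the forecaster concluded that the groups would help rather than hinder.

What about the two distances at the saddle point? The forecaster reasoned that the breaking O6-C9 bond would be stretched less far than the forming N2-C4 distance, because the nitrogen should approach from a longer separation. And where on the path should the saddle point stand? The forecaster judged that it would stand roughly midway between the two ends, with no clear shift toward the product.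

Now you turn to the calculation. Unless something else is named, an energy here is an electronic energy at B3LYP-D3(BJ)/def2-SVP in the gas phase and a barrier is counted from the minimum at the reactant end of the path. From end to end, the path comes to a reaction energy of -27.6 kcal/mol at B3LYP-D3(BJ)/def2-SVP in the gas phase, in electronic energy, between the minima at the two ends of the path. And the climb on the way? The computed step needs a 13.5 kcal/mol barrier at B3LYP-D3(BJ)/def2-SVP in the gas phase, in electronic energy, above the minimum at the reactant end of the path. The blind forecast of 22.0 kcal/mol for the barrier in electronic energy above the minimum at the reactant end of the path at B3LYP-D3(BJ)/def2-SVP in the gas phase proved 8.5 kcal/mol too high. What does the profile look like between the two ends? The path has a single stage.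

Let us stand at the saddle point and take the breaking bond. The reactant has an O6-C9 distance of 1.46 Å at the reactant end of the path, and the optimised saddle point has an O6-C9 distance of 2.06 Å at the transition state. The forecast of 1.95 Å for O6-C9 proved 0.11 Å too short, which counts as a hit.

Now the bond that forms. Here the structure shows an N2-C4 distance of 2.59 Å. The forecast of 2.15 Å for N2-C4 proved 0.44 Å too short. The path ends with an N2-C4 distance of 1.45 Å at the product end of the path.

Next come the electrons. A word on the terms: the charges are IAO charges and the bond orders are of Wiberg's kind, in the IAO basis. The saddle point has O6-C9 with a bond order of 0.33 at the transition state and N2-C4 with a bond order of 0.12. In the rest of the ring you find C1-O6 with a bond order of 1.50 and C9-C3 with a bond order of 1.43. Beside them stand N2-C1 with a bond order of 2.42 and C3-C4 with a bond order of 1.48.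

Look also at the two ends of the breaking bond. O6 carries -0.29 e on O6 at the reactant end of the path and -0.40 e on O6 at the transition state. C9 carries -0.04 e on C9 at the reactant end of the path and -0.11 e on C9 at the transition state.

How far has each bond come? O6-C9 has made 62% of its change in bond order, while N2-C4 has made 13% of its change in bond order. Along the path O6-C9 changes before N2-C4. The pair shows a synchronicity of 0.34 at the transition state. What moves in the crossing itself? The mode at the saddle point carries a single imaginary frequency of 246i cm-1, and of the stretching of the two forming and breaking bonds in the imaginary mode, O6-C9 makes up 67%. On average the two forming and breaking bonds stand at 37% of their change in bond order at the transition state.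

As to where the saddle point stands on the path, the blind forecast that the transition state would be central does not hold: the saddle point is early.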